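Which bonds have to be made and broken in `C[C:8](C)=[O+:3][O-:1].COC(=O)C(C)(C)[SH:5]>>COC(=O)C(C)(C)[S:5][C:8](C)(C)[O:3][OH:1]`?

Two bonds form, C8-S5 and O1-H5, and one breaks, S5-H5. As drawn, from left to right, this step is an addition of the S-H bond of a single thiol molecule across a carbonyl oxide, computed in the gas phase. On the left stands the carbonyl oxide, `C[C:8](C)=[O+:3][O-:1]`: C8 carries two methyl groups and a double bond to O3, O3 bears a positive formal charge, and O1, bonded to O3 alone, bears a negative one. The other reactant is the thiol, `COC(=O)C(C)(C)[SH:5]`: S5 holds H5 and is attached to a carbon that carries two methyl groups and a methyl ester group. The right side is one molecule, `COC(=O)C(C)(C)[S:5][C:8](C)(C)[O:3][OH:1]`, with the atoms of both reactants in it. C8-O3 drops to a single bond, so C8 has four single bonds: to its two methyl groups, to O3 and to S5. S5 now bridges two carbons, and each of them carries two methyl groups. From C8 a chain runs through O3 and O1 and ends at H5. Both formal charges of the carbonyl oxide are gone from the drawing, and the product is neutral at every atom.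

One set of geometries, optimised at B3LYP-D3(BJ)/def2-SVP, serves both levels; the energies are electronic, in the gas phase; reaction energies are differences between the separate, relaxed molecules of the two sides. At M06-2X/def2-TZVP this step's reaction energy is -45.2 kcal/mol; at ωB97M-V/def2-TZVP it is -44.1 kcal/mol: a shift of +1.1 kcal/mol. In this class, with 92 steps counted, the same change of level shifts the reaction energy by +0.9 kcal/mol in the median, by +0.7 kcal/mol to +1.2 kcal/mol in eight of ten; this step, one of those counted, lies inside that span. For a further step in this class, the class's rule gives that step's reaction energy at ωB97M-V/def2-TZVP as the one at M06-2X/def2-TZVP plus 0.9 kcal/mol; 0.3 kcal/mol is the margin (how far that span reaches from its median); the margin tells how well the one level can stand in for the other in this class, not how accurate either is. Worked on this step, -45.2 kcal/mol plus 0.9 kcal/mol makes -44.3 kcal/mol, where ωB97M-V/def2-TZVP gives -44.1 kcal/mol; the two values lie 0.2 kcal/mol apart, inside the margin; without the median shift the two values lie 1.1 kcal/mol apart.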